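Groups around the reacting atoms, straight off the drawing: `C1C[N:2](C[C@@]2(CCc3c(c(O)c(c(c3O2)C)C)C)C)CCN1c1ccc(Cl)cc1.[CH2:4]([Br:6])C=C>>C1CN(CC[N+:2]1([CH2:4]C=C)C[C@@]1(CCc2c(c(O)c(c(c2O1)C)C)C)C)c1ccc(cc1)Cl.[Br-:6]`. The reacting nitrogen N2 sits in a piperazine ring, and its substituent outside that ring is a methylene joined to a ring carbon that bears a methyl group and a ring oxygen. The other piperazine nitrogen carries a para-chlorophenyl group. Further out, the fused benzene ring of the substrate carries three methyl groups and a hydroxyl group. C4 is a methylene with Br6 on one side and a vinyl group on the other. N2-C4 forms and C4-Br6 breaks. In the product N2 bears a positive formal charge and bromide stands as the anion.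

What happens here is a halide displacement at carbon by a tertiary amine.

The forecaster reasoned that two neutral partners would have to separate charge, which should cost energy. It reasoned that the vinyl group and bromide as leaving group should lower the barrier. It reasoned that N2 should stay reasonably basic with the aryl group on the other nitrogen. The forecaster thought the substituent on N2 would hinder the approach of the allyl bromide and raise the barrier. From these competing influences it inferred a single estimate for the barrier. It expected C4-Br6 to be stretched at the saddle point. It expected N2-C4 at the transition state to be longer than in the product because the substituent on N2 would keep it from shortening.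

The two outer pictures hold the reference lengths, C4-Br6 measuring 1.96 Å in the path's first minimum and N2-C4 measuring 1.52 Å at the product end. The saddle point shows N2-C4 measuring 1.98 Å and C4-Br6 at 2.60 Å in the transition state. For the forming bond, the guess of 2.08 Å for N2-C4 turned out 0.10 Å too long. The forecast of 2.50 Å for C4-Br6 proved 0.10 Å too short. Across C4 the computation yields an angle N2-C4-Br6 of 161° in the transition state.

Charges and Wiberg bond orders were taken from GFN2-xTB. The optimised structure has N2-C4 with a bond order of 0.37 in the transition structure and C4-Br6 with a bond order of 0.42. Which partner gives charge? The substrate has given up charge at the saddle point, and the allyl bromide has taken up charge at the transition state.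

Now for the height of the step. Numbers mean gas-phase electronic energy, measured from the complex of the two partners, unless noted. Behind both energies and geometries stands OrbMol v2, which is a neural network potential. The calculation shows a 27.6 kcal/mol barrier. The blind guess of 19.0 kcal/mol for the barrier was 8.6 kcal/mol too low. The barrier rests on a single starting conformer. The potential was built to copy ωB97M-V/def2-TZVPD.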